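The question is which bonds change in the step below, how high its barrier is in two kinds of calculation, and what to allow for on a next step of its class. In `CN(C)C(=O)[C:8]1=[C:2](Cl)[C@@H:3]2CC[C@H:1]1[C:5]2=[O:4]>>CN(C)C(=O)[C:8]1=[CH:1]CC[CH:3]=[C:2]1Cl.[C-:5]#[O+:4]`, chlorine sits on C2 and the dimethylamide group, through its carbonyl carbon, on C8; these two atoms are the ends of a carbon-carbon double bond, and next to them stand the bridgeheads C3 and C1, each with one hydrogen. The step drawn here, read from left to right, is a cheletropic loss of carbon monoxide from a cyclic ketone to a diene. The reactant `CN(C)C(=O)[C:8]1=[C:2](Cl)[C@@H:3]2CC[C@H:1]1[C:5]2=[O:4]` is a bicyclic ketone. Three bridges join C1 and C3: one of C8 and C2, one of two methylene groups, and one of the ketone carbon C5 alone, which carries O4. C3 stands next to the chlorine-bearing C2 and C1 next to the amide-bearing C8, so the two bonds to C5 are different as drawn. C3-C5 breaks and C1-C5 breaks. C3-C2 rises to a double bond, C8-C1 rises to a double bond, and C2-C8 drops to a single bond. C5-O4 is drawn double in the ketone and triple in carbon monoxide, `[C-:5]#[O+:4]`, where C5 carries the formal negative charge and O4 the formal positive charge. What is new in the diene `CN(C)C(=O)[C:8]1=[CH:1]CC[CH:3]=[C:2]1Cl` is a six-membered ring with no bridge across it, and C1 and C3 are now alkene carbons, each with one hydrogen; the two stereocentres of the reactant are gone. On geometries from B3LYP-D3(BJ)/def2-SVP throughout: electronic energies in the gas phase, with barriers from the reactant at its lowest located minimum. Between M06-2X/def2-TZVP and ωB97M-V/def2-TZVP this step's barrier moves by +2.6 kcal/mol: from 35.0 kcal/mol to 37.6 kcal/mol. In its class, 378 steps computed alike, the same change comes to +2.4 kcal/mol in the median and to between +2.0 kcal/mol and +2.7 kcal/mol in eight of ten: this step lies inside that span. What to allow for on a next step of this class computed alike: 0.4 kcal/mol around the barrier at M06-2X/def2-TZVP with the class's median added, as in eight of ten or more of these steps. For this step the sum is 37.4 kcal/mol and the barrier at ωB97M-V/def2-TZVP 37.6 kcal/mol: 0.2 kcal/mol apart, within the allowance.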